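`CC(C)(C)/[CH:8]=[N+:5](/C)[O-:1].C[C:4]#[CH:7]>>CC(C)(C)[C@H:8]1[N:5](C)[O:1][C:4](C)=[CH:7]1`

`C/[N+:5]([O-:1])=[CH:8]/c1ccc(F)cc1.C[C:4]#[CH:7]>>C[N:5]1[O:1][C:4](C)=[CH:7][C@H:8]1c1ccc(F)cc1`

Taken from left to right as drawn, the one reaction is a 1,3-dipolar cycloaddition of a nitrone to an alkyne and so is the other.

Common to the tert-butyl member and the 4-fluorophenyl member is the alkyne on the left-hand side, with a methyl group on C4 and a hydrogen on C7. Also common is the core of the nitrone: O1 bonded to N5, a methyl group on N5, and C8 doubly bonded to N5, with a positive formal charge on N5 and a negative one on O1. The right-hand side of each reaction is a single molecule without formal charges, built on a five-membered ring that runs O1, N5, C8, C7, C4. Two bonds are new on that side: C8-C7 and O1-C4. No bond is gone altogether: C8-N5 drops to a single bond, and the triple bond C7-C4 becomes a double bond within the ring. The one group that is changed is the substituent on C8, a tert-butyl group in the tert-butyl member and a 4-fluorophenyl group in the 4-fluorophenyl member. On both sides it sits directly on C8, an atom whose bonds change. The fluorine of the 4-fluorophenyl group stands further off, on the ring carbon opposite the one bonded to C8.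

Lower means more negative or less positive, and a lower member is named only where the two differ by more than 1.0 kcal/mol; reactants and products keep the structures optimised at B3LYP-D3(BJ)/def2-SVP, where their harmonic frequencies are computed as well; neither the level nor the medium changes: each number is a reaction energy at B3LYP-D3(BJ)/def2-SVP in the gas phase; one definition serves both members: right-hand side less left-hand side, taken between the separate, relaxed molecules of the two sides; the conditions behind a free energy are an ideal gas at 1 atm for each molecule, and 298.15 K; both reactions join two molecules into one; the entropy lost with the free motion of two molecules enters only the free energy, with a plus sign.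

The tert-butyl member has a reaction energy of -51.3 kcal/mol in electronic energy, the 4-fluorophenyl member one of -44.2 kcal/mol; the tert-butyl member's reaction energy is the lower of the two, by 7.1 kcal/mol.

The tert-butyl member's reaction energy in free energy amounts to -35.3 kcal/mol, the 4-fluorophenyl member's to -29.1 kcal/mol: a difference of 6.2 kcal/mol, and the tert-butyl member lies lower.

The 4-fluorophenyl member's reaction energy less the tert-butyl member's equals the energy of an exchange on paper, in which the 4-fluorophenyl member's reaction runs forwards and the tert-butyl member's backwards.

The tert-butyl member's reaction energy shifts by +16.0 kcal/mol between electronic energy and free energy; the 4-fluorophenyl member's shifts by +15.1 kcal/mol: the difference goes from +7.1 kcal/mol to +6.2 kcal/mol, a change of 0.9 kcal/mol.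

From 305 reactions of this class 299 pairs were formed and counted: a pair's difference changes by a median of 0.5 kcal/mol, against 16.8 kcal/mol for a reaction energy alone, both as sizes; in eight pairs out of ten the change is 1.1 kcal/mol or less; of 191 pairs with a lower member in electronic energy, that member is still the lower in free energy in 175, the other one in none, and the call is too close in 16; this pair was itself counted.

For a pair of the class that was not counted, the difference in free energy can be put equal to the one in electronic energy, a rule that is off by 1.1 kcal/mol or less eight times out of ten; the lower member stays the lower in 175 of 191 pairs that can be ranked; single reaction energies are shifted at least twice as much, 16.8 kcal/mol against 0.5 kcal/mol in the median; what is measured is the change of the kind of energy, not the error of the harmonic treatment.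

In this pair the difference changes by 0.9 kcal/mol, within the rule's 1.1 kcal/mol; in electronic energy as in free energy, the lower reaction energy belongs to the tert-butyl member.

How often such an estimate holds was counted on some computed cases of the class; for further cases it may hold less often.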